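Two bonds have to be made in `CC(C)C[C:2]#[N+:1][CH2-:6].CN(C)[C:4]#[N:5]>>CC(C)C[C:2]1=[N:1][CH2:6][N:5]=[C:4]1N(C)C`, C2-C4 and C6-N5, and no bond is drawn as breaking. The step drawn here, read from left to right, is a 1,3-dipolar cycloaddition of a nitrile ylide to a cyano group. The nitrile ylide `[CH2-:6][N+:1]#[C:2]CC(C)C` is a chain of three atoms, C2, N1 and C6. C2 carries an isobutyl group and is joined to N1 by a triple bond; N1 bears the formal positive charge. C6 is a methylene end, singly bonded to N1, and bears the formal negative charge. In the partner `CN(C)[C:4]#[N:5]` the cyano group consists of C4 and N5, joined by a triple bond; C4 carries a dimethylamino group, and N5 is terminal. The new bonds link the two ends of the ylide to the two atoms of the cyano group, C2 to the carbon and C6 to the nitrogen. The product `CC(C)C[C:2]1=[N:1][CH2:6][N:5]=[C:4]1N(C)C` has a new five-membered ring of C2, N1, C6, N5 and C4, with no formal charges. In it C2 bears a double bond to N1, C4-N5 is a double bond, and C6 is a methylene group between the two ring nitrogens. Counted from the separated molecules: electronic energies, gas phase, geometries from B3LYP-D3(BJ)/def2-SVP throughout. The barrier of this step: 5.3 kcal/mol at B3LYP-D3(BJ)/def2-SVP; 7.3 kcal/mol at ωB97M-V/def2-TZVP; the move, +2.0 kcal/mol. The moves of 34 steps computed alike in its class have the median +2.5 kcal/mol; eight of ten are found in the span from +1.9 kcal/mol to +3.0 kcal/mol: this step lies inside that span. For a next step computed alike expect the barrier at ωB97M-V/def2-TZVP within 0.6 kcal/mol of its barrier at B3LYP-D3(BJ)/def2-SVP plus the class's median: eight of ten or more of the counted steps lay inside. Left as it stands, this step's 5.3 kcal/mol at B3LYP-D3(BJ)/def2-SVP lies 2.0 kcal/mol from its barrier at ωB97M-V/def2-TZVP; the median puts the sum at 7.8 kcal/mol, a distance of 0.5 kcal/mol: within the allowance. None of the 34 steps counted is this step.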